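Which bonds have to be made and broken in `O=C1CC[N+:2](=[CH2:6])[N-:5]1.C[C:1]#[C:9]c1cccc(Cl)c1>>C[C:1]1=[C:9](c2cccc(Cl)c2)[CH2:6][N:2]2CCC(=O)[N:5]21`?

As drawn, from left to right, this step is a 1,3-dipolar cycloaddition of an azomethine imine to an alkyne.

Two bonds form, C6-C9 and N5-C1. No bond breaks outright: C6-N2 drops to a single bond, and C9-C1, a triple bond in the alkyne, is a double bond in the product.

What does the first molecule bring? `[CH2:6]=[N+:2]1CCC(=O)[N-:5]1` is a five-membered ring of two adjacent nitrogens, a carbonyl carbon and two methylene carbons. N2 carries the formal positive charge and a double bond to C6, a methylene carbon outside the ring. N5 carries the formal negative charge and is bonded to the carbonyl carbon.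

What does the second molecule bring? `C[C:1]#[C:9]c1cccc(Cl)c1` is an internal alkyne. C1 bears a methyl group, and C9 bears a phenyl ring with a chlorine atom meta to the alkyne.

What stands at these atoms in the product? `C[C:1]1=[C:9](c2cccc(Cl)c2)[CH2:6][N:2]2CCC(=O)[N:5]12` has no formal charges. The aryl-bearing C9 stands next to the methylene C6, and the methyl-bearing C1 stands next to N5. N5 now has three bonds, to N2, C1 and the carbonyl carbon. A second five-membered ring shares the bond between the two nitrogens with the first.

The barriers told here are electronic energies, all at B3LYP-D3(BJ)/def2-SVP; every structure stays as optimised in the gas phase; a solvent model changes the energy alone; each barrier stands above the separated molecules.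

For this step a barrier of 6.0 kcal/mol in the gas phase stands beside one of 9.0 kcal/mol in a conductor-like polarizable continuum model of toluene, and the shift is +3.0 kcal/mol.

Across the 187 steps counted in this class, eight of ten shifts lie from +1.0 kcal/mol to +3.0 kcal/mol, around a median of +1.7 kcal/mol; this step belongs to those counted and lies at the upper edge of that span.

As for a further step of this class, the barrier in the gas phase plus 1.7 kcal/mol serves as the estimate of the one in the conductor-like model of toluene, in most cases within 1.3 kcal/mol (so far does the span reach from its median); no error of a continuum model is in that margin, only the spread of the shift; more than half of the median shift is margin here (1.3 kcal/mol of 1.7 kcal/mol): the direction carries to a further step, the size much less so.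

For the step at hand, 6.0 kcal/mol plus 1.7 kcal/mol gives 7.7 kcal/mol, while the conductor-like model of toluene gives 9.0 kcal/mol, a distance of 1.3 kcal/mol, inside the margin; without the 1.7 kcal/mol of the rule the gap is 3.0 kcal/mol.

How often such an estimate holds was counted on some computed cases of the class; for further cases it may hold less often.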